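Which bonds change in `C/[C:6]([C:3]([CH:9]=O)=[CH2:4])=[C:1](\N)O>>C[C:6](=[C:3]=[CH2:4])[C:1](N)(O)[CH:9]=O`, and what barrier does this step have?

This step has to make C1-C9 and break C3-C9. By its class are meant the steps of two public data sets, computed anew, that share its pattern of bonds formed, broken and changed in order between the same elements.

Reactant and product are isomers, so the drawings can be read side by side. The reactant is a diene: the carbon chain C4, C3, C6, C1 has double bonds at C3-C4 and C1-C6, joined by the single bond C6-C3. C4 is a methylene end. C3 carries the formyl group, whose carbon is C9; C9 bears one hydrogen and a doubly bonded oxygen, and it keeps both through the step. C6 carries a methyl group. C1, the other end of the chain, carries an amino group and a hydroxyl group and has no hydrogen on the carbon itself.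

The formyl group leaves C3 and ends on C1, with C6 between these two atoms. In the same step, C6-C3 rises to a double bond and C1-C6 drops to a single bond. C3-C4 is drawn as a double bond on both sides of the arrow. At the saddle point, C1, C6, C3 and C9 form a ring of four atoms, and C3-C4 lies outside it.

The product is an allene: C3 now has double bonds to C6 and to C4 and bears no substituent. C1 is now a saturated carbon with four single bonds, to C6, to C9, to the amino nitrogen and to the hydroxyl oxygen.

Barriers from the minimum at the reactant end of the path, in electronic energy, in the gas phase, on geometries optimised at B3LYP-D3(BJ)/def2-SVP.

This step's barrier reads 80.5 kcal/mol at B3LYP/def2-SVP and 80.8 kcal/mol at B3LYP-D3(BJ)/def2-SVP, a move by +0.3 kcal/mol.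

For that change the class's median is -0.4 kcal/mol over 808 steps computed alike; eight of ten lie between -1.4 kcal/mol and +0.4 kcal/mol; this step lies inside that span.

Between B3LYP/def2-SVP and B3LYP-D3(BJ)/def2-SVP the class's median move is small, -0.4 kcal/mol: on a next step of this class computed alike it is the allowance that counts: 1.0 kcal/mol around the barrier at B3LYP/def2-SVP with the median added, as in eight of ten or more of these steps.

For this step too the sum came within the allowance: 80.1 kcal/mol, 0.7 kcal/mol from its barrier at B3LYP-D3(BJ)/def2-SVP; without the median added the miss is 0.3 kcal/mol; this step is one of the 808 steps counted.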